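`[N-:6]=[N+:9]=[O:7].C/[CH:3]=[CH:1]/OC(F)(F)F`

The ring in which the bonds change has five atoms at the saddle point, O7, N9, N6, C1 and C3, and the step as drawn shows where they come from: `[N-:6]=[N+:9]=[O:7].C/[CH:3]=[CH:1]/OC(F)(F)F>>C[C@@H:3]1[O:7][N:9]=[N:6][C@H:1]1OC(F)(F)F`. The step drawn here, read from left to right, is a 1,3-dipolar cycloaddition of nitrous oxide to an alkene.

Nitrous oxide brings a chain of three atoms with N9 in the middle, and its two ends, N6 and O7, are the ones that react. The alkene brings C1, which carries the trifluoromethoxy group, and C3, which carries the methyl group. Two bonds form, O7-C3 and N6-C1. C3-C1 drops to a single bond, and so does O7-N9. The product is a five-membered ring of one oxygen, two nitrogens and two carbons.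

The saddle point and the minima on both sides were optimised at B3LYP-D3(BJ)/def2-SVP, and every other level here is a single point on those structures. Anyone planning to make this ring has plain questions. How high is the barrier at that level? What do the other levels give for this saddle point? Where do the two sides of the step lie? And how far does each other level stand from the geometry's own?

Unless something else is named, barriers are counted from the separated molecules and given in electronic energy, in the gas phase, at B3LYP-D3(BJ)/def2-SVP. For the step as drawn, the calculation arrives at a barrier that comes to 27.6 kcal/mol in electronic energy above the separated molecules at B3LYP-D3(BJ)/def2-SVP in the gas phase. Two of the other levels share one basis set, and I take those next. The first of them gives a barrier that comes to 30.6 kcal/mol in electronic energy above the separated molecules at B3LYP/6-31G(d)//B3LYP-D3(BJ)/def2-SVP in the gas phase. Next on that basis set comes a barrier that comes to 29.3 kcal/mol in electronic energy above the separated molecules at M06-2X/6-31G(d)//B3LYP-D3(BJ)/def2-SVP in the gas phase. The remaining two levels share another basis set. One of them gives a barrier that comes to 31.1 kcal/mol in electronic energy above the separated molecules at PBE0-D3(BJ)/def2-TZVP//B3LYP-D3(BJ)/def2-SVP in the gas phase. The other gives a barrier that comes to 36.4 kcal/mol in electronic energy above the separated molecules at ωB97X-D/def2-TZVP//B3LYP-D3(BJ)/def2-SVP in the gas phase.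

Now the ring as a product, set against the two starting molecules. The geometry's own level gives a reaction energy of -6.6 kcal/mol in electronic energy between the separate, relaxed molecules of the two sides at B3LYP-D3(BJ)/def2-SVP in the gas phase. In the same order of levels, the calculation then shows a reaction energy of -7.4 kcal/mol in electronic energy between the separate, relaxed molecules of the two sides at B3LYP/6-31G(d)//B3LYP-D3(BJ)/def2-SVP in the gas phase. Next stands a reaction energy of -16.9 kcal/mol in electronic energy between the separate, relaxed molecules of the two sides at M06-2X/6-31G(d)//B3LYP-D3(BJ)/def2-SVP in the gas phase. Then comes a reaction energy of -9.8 kcal/mol in electronic energy between the separate, relaxed molecules of the two sides at PBE0-D3(BJ)/def2-TZVP//B3LYP-D3(BJ)/def2-SVP in the gas phase. The list closes with a reaction energy of -7.0 kcal/mol in electronic energy between the separate, relaxed molecules of the two sides at ωB97X-D/def2-TZVP//B3LYP-D3(BJ)/def2-SVP in the gas phase.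

Back to the barrier, with each other level held against the geometry's own. Start with the level that opened the list: set against B3LYP-D3(BJ)/def2-SVP, B3LYP/6-31G(d)//B3LYP-D3(BJ)/def2-SVP raises the barrier, counted from the separated molecules, by 3.0 kcal/mol; both barriers are in electronic energy in the gas phase. On the same basis set, set against B3LYP-D3(BJ)/def2-SVP, M06-2X/6-31G(d)//B3LYP-D3(BJ)/def2-SVP raises the barrier, counted from the separated molecules, by 1.7 kcal/mol; both barriers are in electronic energy in the gas phase. On the other basis set, set against B3LYP-D3(BJ)/def2-SVP, PBE0-D3(BJ)/def2-TZVP//B3LYP-D3(BJ)/def2-SVP raises the barrier, counted from the separated molecules, by 3.5 kcal/mol; both barriers are in electronic energy in the gas phase. That leaves one level: set against B3LYP-D3(BJ)/def2-SVP, ωB97X-D/def2-TZVP//B3LYP-D3(BJ)/def2-SVP raises the barrier, counted from the separated molecules, by 8.8 kcal/mol; both barriers are in electronic energy in the gas phase.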